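Which bonds change in the step `c1cc(C2CCC2)c[c:2]([N+:9]#[C-:4])c1>>c1cc(C2CCC2)c[c:2]([C:4]#[N:9])c1`, where between its two ends does the transition state lie, and what does the step cost?

On the left, C2 is a carbon of a benzene ring and carries the isocyano group through N9. N9 bears a formal positive charge and is tied by a triple bond to the terminal C4, which bears a formal negative charge. The only other substituent is a cyclobutyl group, meta to C2. That group is a four-membered carbon ring. The step drawn here, read from left to right, is a rearrangement of an isocyanide to a nitrile. On the right, C4 is attached to C2 and N9 is the terminal atom. So C2-C4 forms and C2-N9 breaks, on the same ring carbon.

How long are these two bonds at the transition state? The path opens with C2-N9 measuring 1.38 Å at the reactant end of the path and closes with C2-C4 measuring 1.44 Å at the product end of the path. Between these ends, the calculation finds lengths of 1.64 Å for C2-C4 and 1.79 Å for C2-N9 at the transition state.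

How far has each bond come? Bond orders are Wiberg bond orders in the IAO basis and charges are IAO charges, at B3LYP-D3(BJ)/def2-SVP. The optimised structure has C2-C4 with a bond order of 0.69 at the transition state and C2-N9 with a bond order of 0.44. On average the two forming and breaking bonds stand at 61% of their change in bond order.

Where does that place the saddle point? This is a late transition state, and the path has a single stage.

Does charge gather on C2 or N9 on the way there? The ring carbon carries 0.09 e on C2 at the reactant end of the path and 0.10 e on C2 at the transition state. For the nitrogen, the calculation has -0.10 e on N9 at the reactant end of the path and -0.17 e on N9 at the transition state.

What remains is the energy. What follows is electronic energy at ωB97M-V/def2-TZVP on geometries from B3LYP-D3(BJ)/def2-SVP in the gas phase wherever nothing else is named, with each barrier counted from the reactant at its lowest located minimum. The step has to pass a 37.1 kcal/mol barrier in electronic energy above the reactant at its lowest located minimum at ωB97M-V/def2-TZVP//B3LYP-D3(BJ)/def2-SVP in the gas phase. Where does it end? The balance of the step is a reaction energy of -19.7 kcal/mol in electronic energy between the separate, relaxed molecules of the two sides at ωB97M-V/def2-TZVP//B3LYP-D3(BJ)/def2-SVP in the gas phase.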